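Two bonds have to be made in `[CH:7]#[N+:9][NH-:5].CC(C)(C)O[C:8](C)=[CH2:1]>>CC(C)(C)O[C@:8]1(C)[CH:7]=[N:9][NH:5][CH2:1]1`: C7-C8 and N5-C1. And what has to be broken? As drawn, nothing comes apart outright. C8-C1 drops to a single bond, and C7-N9, drawn triple on the left, is drawn double on the right. The step drawn here, read from left to right, is a 1,3-dipolar cycloaddition of a nitrile imine to an alkene. Now count round the reacting atoms at the saddle point: C7, C8, C1, N5 and N9 form a ring of five atoms.

Where does that saddle point come from? It was optimised at B3LYP-D3(BJ)/def2-SVP, along with the minima on both sides, and every other level you meet today is a single point on those geometries. That leaves you two open questions. What does each of the other levels do to the barrier? And how high is the barrier at each of them? One convention before any number: the level is B3LYP-D3(BJ)/def2-SVP in the gas phase, the energies are given in electronic energy and a barrier is counted from the separated molecules, unless something else is named.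

Take the shifts, one functional after another. With B3LYP-D3(BJ)/def2-SVP as the reference, B3LYP/def2-SVP//B3LYP-D3(BJ)/def2-SVP gives a barrier, counted from the separated molecules, that is 7.5 kcal/mol higher, in electronic energy in the gas phase. What happens when you change the basis set? With B3LYP-D3(BJ)/def2-SVP as the reference, B3LYP/6-31G(d)//B3LYP-D3(BJ)/def2-SVP gives a barrier, counted from the separated molecules, that is 5.9 kcal/mol higher, in electronic energy in the gas phase (this shift includes the effect of dropping the dispersion correction). Next comes another functional. With B3LYP-D3(BJ)/def2-SVP as the reference, ωB97X-D/def2-SVP//B3LYP-D3(BJ)/def2-SVP gives a barrier, counted from the separated molecules, that is 3.0 kcal/mol higher, in electronic energy in the gas phase. Two levels remain. With B3LYP-D3(BJ)/def2-SVP as the reference, M06-2X/6-31G(d)//B3LYP-D3(BJ)/def2-SVP moves the barrier, counted from the separated molecules, by no more than 0.9 kcal/mol, in electronic energy in the gas phase: the two values count as about the same. One more basis set closes the line. With B3LYP-D3(BJ)/def2-SVP as the reference, M06-2X/6-311+G(d,p)//B3LYP-D3(BJ)/def2-SVP gives a barrier, counted from the separated molecules, that is 2.5 kcal/mol higher, in electronic energy in the gas phase.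

So how high is the barrier at each level? Begin at home, where the calculation arrives at a barrier of 11.1 kcal/mol in electronic energy above the separated molecules at B3LYP-D3(BJ)/def2-SVP in the gas phase. Keep the same sequence of single points. The first carries a barrier of 18.6 kcal/mol in electronic energy above the separated molecules at B3LYP/def2-SVP//B3LYP-D3(BJ)/def2-SVP in the gas phase. The second carries a barrier of 17.0 kcal/mol in electronic energy above the separated molecules at B3LYP/6-31G(d)//B3LYP-D3(BJ)/def2-SVP in the gas phase. For the third you have a barrier of 14.1 kcal/mol in electronic energy above the separated molecules at ωB97X-D/def2-SVP//B3LYP-D3(BJ)/def2-SVP in the gas phase. The fourth stands at a barrier of 12.0 kcal/mol in electronic energy above the separated molecules at M06-2X/6-31G(d)//B3LYP-D3(BJ)/def2-SVP in the gas phase. The fifth closes the series with a barrier of 13.6 kcal/mol in electronic energy above the separated molecules at M06-2X/6-311+G(d,p)//B3LYP-D3(BJ)/def2-SVP in the gas phase.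

And the two ends of the path? Walk the same line once again. At home you find a -54.4 kcal/mol reaction energy in electronic energy between the separate, relaxed molecules of the two sides at B3LYP-D3(BJ)/def2-SVP in the gas phase. The first two single points give a -47.9 kcal/mol reaction energy in electronic energy between the separate, relaxed molecules of the two sides at B3LYP/def2-SVP//B3LYP-D3(BJ)/def2-SVP in the gas phase and a -50.1 kcal/mol reaction energy in electronic energy between the separate, relaxed molecules of the two sides at B3LYP/6-31G(d)//B3LYP-D3(BJ)/def2-SVP in the gas phase. The next stop has a -63.1 kcal/mol reaction energy in electronic energy between the separate, relaxed molecules of the two sides at ωB97X-D/def2-SVP//B3LYP-D3(BJ)/def2-SVP in the gas phase. The series ends with a -64.6 kcal/mol reaction energy in electronic energy between the separate, relaxed molecules of the two sides at M06-2X/6-31G(d)//B3LYP-D3(BJ)/def2-SVP in the gas phase and a -60.7 kcal/mol reaction energy in electronic energy between the separate, relaxed molecules of the two sides at M06-2X/6-311+G(d,p)//B3LYP-D3(BJ)/def2-SVP in the gas phase.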